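Start with me at the reactant end of the path, with every bond as drawn on the left of this reaction: `CC(=O)N(C)[C:6](=[CH2:4])[CH2:7][N+:9](C)(C)[O-:1]>>CC(=O)N(C)[C:6]([CH2:4][O:1][N:9](C)C)=[CH2:7]`

Read the left side with me. Begin with C6. It carries a nitrogen that bears a methyl and an acetyl group, it is doubly bonded to the methylene carbon C4, and it is singly bonded to the methylene carbon C7. C7 in turn is bonded to N9. N9 carries two methyl groups and O1, and that is where you find the formal charges: plus on N9, minus on O1.

Now look at the right side. O1 is still on N9, but it is now bonded to C4 as well, and N9 is no longer bonded to C7. Both formal charges are gone, and the double bond at C6 now points to C7.

So what has to change? C4-O1 forms and C7-N9 breaks. C6-C7 rises to a double bond, and C4-C6 drops to a single bond. Follow the chain with your finger: O1, N9, C7, C6, C4. The bond that forms joins the two ends of that chain, and the bond that breaks lies inside it.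

As drawn, from left to right, this step is a [2,3]-Meisenheimer rearrangement of an allylic amine oxide.

You need two conventions from here on. The level is B3LYP-D3(BJ)/def2-SVP in the gas phase, the energies are given in electronic energy and a barrier is counted from the minimum at the reactant end of the path, unless something else is named. By bond order is meant the Wiberg bond order in the IAO basis, by charge the IAO charge.

Now keep your eyes on C4-O1 and C7-N9. On the computed path, at 24% of the stretch of the path in which the bonds change, the electronic energy at B3LYP-D3(BJ)/def2-SVP in the gas phase is 5.7 kcal/mol above the minimum at the reactant end of the path, with C4-O1 at 2.56 Å (bond order 0.09), C7-N9 at 1.75 Å (0.68).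

Do these two bonds change together, or one after the other? Along the path C7-N9 changes before C4-O1.

At what point does each of them reach the midpoint of its change? C7-N9 reaches half of its change at 44% of the stretch of the path in which the bonds change, and C4-O1 reaches half of its change at 68% of that stretch.

And the transition state, where does it lie? The two forming and breaking bonds have made 50% of their change in bond order at the transition state, on average: by that measure (under 40% early, over 60% late) it is central; where it lies on the way, in per cent of the stretch, is another measure. By the other measure, 58% of the stretch of the path in which the bonds change lies before the transition state.

Which of the two bonds has come further at the transition state? C7-N9 is further along than C4-O1 at the transition state.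

Now back to C4-O1 and C7-N9. On the computed path, at 58% of the stretch of the path in which the bonds change, the electronic energy at B3LYP-D3(BJ)/def2-SVP in the gas phase is 9.7 kcal/mol above the minimum at the reactant end of the path, with C4-O1 at 2.12 Å (bond order 0.34), C7-N9 at 2.21 Å (0.32).

From the point at 58% of that stretch the energy has 26.8 kcal/mol yet to fall to the minimum at the product end of the path. For the whole step, the calculation finds a reaction energy that comes to -17.1 kcal/mol in electronic energy between the minima at the two ends of the path at B3LYP-D3(BJ)/def2-SVP in the gas phase.

How high is the barrier of this step? In the calculation the step has a barrier of 9.7 kcal/mol in electronic energy above the minimum at the reactant end of the path at B3LYP-D3(BJ)/def2-SVP in the gas phase. Right beside it, the calculation gives a barrier of 20.7 kcal/mol in electronic energy above the minimum at the reactant end of the path at ωB97M-V/def2-TZVP//B3LYP-D3(BJ)/def2-SVP in the gas phase.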